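How far apart do two calculations put the barrier of this step, and what do I allow for on the next one of its kind?

Start with the drawing and with what sits at the reacting atoms: `CC[C:4]#[N+:1][CH2-:9].Fc1cc(F)cc(C[C:3]#[CH:6])c1>>CC[C:4]1=[N:1][CH2:9][CH:6]=[C:3]1Cc1cc(F)cc(F)c1`. The step drawn here, read from left to right, is a 1,3-dipolar cycloaddition of a nitrile ylide to an alkyne.

Take the ylide first. Its reacting chain runs from C4 through N1 to C9. C4 carries an ethyl group and is triply bonded to N1, which bears the formal positive charge. C9 is a methylene end with two hydrogens, and it bears the formal negative charge. The alkyne is terminal: C6 carries one hydrogen, and C3 carries a methylene group that links it to a benzene ring. That ring has two fluorine atoms, each meta to the methylene group, so no fluorine stands on a reacting atom.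

Two bonds form. C4-C3 joins the ethyl-bearing carbon of the ylide to the substituted carbon of the alkyne, and C9-C6 joins the methylene end to the terminal carbon. The new ring has five atoms, C3, C4, N1, C9 and C6, and carries no formal charge. In it C3-C6 is a double bond in place of the triple bond of the alkyne, and the carbon-nitrogen triple bond of the ylide has become a double bond as well. C9 is now a ring methylene, and C6 a ring carbon with its one hydrogen.

Geometries from B3LYP-D3(BJ)/def2-SVP; on them electronic energies in the gas phase, barriers from the separated molecules. Between B3LYP-D3(BJ)/def2-SVP and B3LYP-D3(BJ)/def2-TZVP this step's barrier moves by +1.9 kcal/mol: from 2.5 kcal/mol to 4.4 kcal/mol. The median move among 415 steps of its class computed alike is +1.6 kcal/mol; between +1.3 kcal/mol and +2.2 kcal/mol fall eight of ten moves: this step lies inside that span. For a next step of this class computed alike, add the class's median to its barrier at B3LYP-D3(BJ)/def2-SVP and allow 0.6 kcal/mol either way for the barrier at B3LYP-D3(BJ)/def2-TZVP: for eight of ten or more of the counted steps the allowance was enough. Before anything is added, this step's two barriers stand 1.9 kcal/mol apart; after the median is added the sum, 4.1 kcal/mol, stands 0.3 kcal/mol away, within the allowance. This step is itself among the 415 steps counted.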